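On the left of `C[N+:3](=[CH2:6])[N-:5]C(=O)C(F)(F)F.c1cc([C:2]#[CH:7])ccn1>>C[N:3]1[CH2:6][CH:7]=[C:2](c2ccncc2)[N:5]1C(=O)C(F)(F)F`, a methyl group is bonded to N3, a trifluoroacetyl group to N5, and a pyridine ring to C2. As drawn, from left to right, this step is a 1,3-dipolar cycloaddition of an azomethine imine to an alkyne. The azomethine imine `C[N+:3](=[CH2:6])[N-:5]C(=O)C(F)(F)F` is a chain of three atoms: C6 is a methylene end with two hydrogens, double-bonded to N3; N3 carries the formal positive charge and is singly bonded to N5; N5 carries the formal negative charge and the acyl group, whose carbonyl carbon bears the trifluoromethyl group. The alkyne `c1cc([C:2]#[CH:7])ccn1` is terminal: C7 bears one hydrogen, C2 bears the pyridine ring, joined through the ring carbon opposite the ring nitrogen, and these two carbons share a triple bond. The ends of the chain meet the two alkyne carbons, C6 at C7 and N5 at C2. Two bonds form, C6-C7 and N5-C2. C6-N3 drops to a single bond, and C7-C2 drops to a double bond. In the product `C[N:3]1[CH2:6][CH:7]=[C:2](c2ccncc2)[N:5]1C(=O)C(F)(F)F`, a five-membered ring is new, closed through N3, C6, C7, C2 and N5: C6 is a ring methylene bonded to C7, C7 is a ring alkene carbon with one hydrogen, C2 is its alkene partner and holds both the pyridine ring and N5, and both nitrogens are neutral. B3LYP-D3(BJ)/def2-SVP for energies, geometries and harmonic frequencies alike, ideal gases at 298.15 K and 1 atm each; in this class two molecules meet at the saddle point, and barriers count from the separated molecules. The Gibbs free energy of activation is the electronic barrier plus the changes in zero-point energy and thermal enthalpy, plus the entropy term, which is minus the temperature times the change in entropy. This step's barrier: 2.8 kcal/mol in electronic energy, 16.6 kcal/mol in free energy; the correction is +13.8 kcal/mol. The entropy term alone comes to +13.5 kcal/mol: at the saddle point two molecules move as one unit, and free motion has turned into vibration. 65 steps counted for the class: a median correction of +13.2 kcal/mol, four in five between +11.8 kcal/mol and +15.0 kcal/mol; this step's correction lies inside that range. Adding 13.2 kcal/mol to the electronic barrier of each of these steps gave the one in free energy to within 1.8 kcal/mol in at least four cases in five: the margin to keep. On this step the rule predicts 16.0 kcal/mol, the calculation finds 16.6 kcal/mol, 0.6 kcal/mol away, inside the margin. On the same geometries the more reliable ωB97M-V/def2-TZVP gives this step an electronic barrier of 10.7 kcal/mol.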